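At the reactant end of the path, before any bond has started to change, there is one molecule, `COC(=O)c1ccc([C:1]2=[C:3](C)[C:4](=[O:5])[C:8](=[O:2])[O:6]2)cc1`, and the step as drawn turns it into two, `COC(=O)c1ccc([C:1]([C:3](C)=[C:4]=[O:5])=[O:6])cc1` and `[C-:8]#[O+:2]`. The step drawn here, read from left to right, is a loss of carbon monoxide from a furan-2,3-dione to an alpha-oxoketene.

The reactant holds a five-membered ring of four carbons and one oxygen. Going round it from the oxygen, O6 is bonded to C1, C1 is double-bonded to C3, C3 is singly bonded to C4, C4 is singly bonded to C8, and C8 closes the ring back to O6. Two carbonyl groups stand side by side in this ring: C4 carries O5 and C8 carries O2, each by a double bond. The neighbours of C8 are thus O6, C4 and O2, all three of them inside the part of the molecule that changes. No ring atom bears a hydrogen. C3 bears a methyl group. C1 bears a benzene ring, and that ring carries a methyl ester group para to C1. C4 and C8 bear no carbon substituent outside the ring.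

No new bond appears between atoms that were unbonded, and no hydrogen atom shifts. Two bonds break, O6-C8 and C8-C4, and both belong to C8. C8 and O2 leave as one unit, carbon monoxide. C8-O2, a double bond in the reactant, is drawn as a triple bond in that product, with a formal minus charge on C8 and a formal plus charge on O2. The ring is gone, and the atoms O6, C1, C3, C4 and O5 remain as an open chain. O6-C1 rises to a double bond, and O6 becomes the oxygen of a ketone group on C1. C3-C1 drops to a single bond. C4-C3 rises to a double bond. C4 is then the middle carbon of the ketene unit, with C3 on one side and O5 on the other; C4-O5 is drawn double on both sides of the arrow. In the product C1 still bears the benzene ring with its ester group, and C3 still bears the methyl group, between the ketone carbon C1 and the ketene carbon C4. The product keeps every heavy atom of the reactant except C8 and O2.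

Counted from the minimum at the reactant end of the path, the energies are electronic, at B3LYP-D3(BJ)/def2-SVP in the gas phase; how far a bond has come is measured by the share made of its change in Wiberg bond order from end to end of the path. The barrier comes to 35.5 kcal/mol, the reaction energy to +25.3 kcal/mol. The saddle point has O6-C8 at 2.13 Å (bond order 0.21) and C8-C4 at 2.15 Å (bond order 0.31). At the saddle point the two breaking bonds have come 73% of their way on the mean; its class, 158 steps computed alike, has a median of 69%, with eight of ten from 65% to 74%: this step lies at the upper edge of that span, within a point of its end. Halved at the median of their reaction energies, +18.8 kcal/mol, these steps show a median of 67% at the saddle points of the less uphill half and of 72% in the other half: in this class the bonds have come less far at the saddle points of the less uphill steps; this step is of the more uphill half. Its class beside two others computed alike, in the order of their median reaction energies; each gives that median and the median of how far the bonds have come at the saddle points: a 1,3-dipolar cycloaddition of an azomethine imine to an alkene, 120 steps: -37.5 kcal/mol, 31%; a transfer of two hydrogens from formic acid to a carbonyl group, drawn as one step, 66 steps: -17.7 kcal/mol, 42%; this step's class, 158 steps: +18.8 kcal/mol, 69%. Over the steps of this step's class the bond in O6-C8's place is the further along at the saddle point in 78 of every 100, the one in C8-C4's place in 0; in 22 the two are level or no call can be made; for this step no call can be made. In this step's class the bonds have come within 5 points of the class's median in eight of ten or more of the steps: so much to allow for on a next step of the class; less far the less uphill that next step is. B3LYP-D3(BJ)/def2-SVP puts this step's reaction energy too high: on the same geometries ωB97M-V/def2-TZVP gives +17.0 kcal/mol. At ωB97M-V/def2-TZVP the median reaction energy for this step's class would be about +12 kcal/mol in place of +18.8 kcal/mol.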